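In `C1CO[B:6]([CH2:3][CH:7]=[CH2:4])O1.FC(F)(F)[CH:2]=[O:8]>>FC(F)(F)[C@H:2]([CH2:4][CH:7]=[CH2:3])[O:8][B:6]1OCCO1`, two bonds have to be made, C4-C2 and B6-O8, and one has to be broken, C3-B6. As drawn, from left to right, this step is an allylboration of an aldehyde. The left side has two molecules. The boron compound `C1CO[B:6]([CH2:3][CH:7]=[CH2:4])O1` carries an allyl group on B6: C3 is the methylene carbon bonded to boron, and the double bond of the group runs from C7 to the terminal carbon C4. B6 also belongs to a five-membered ring, in which two oxygen atoms bond it to a two-carbon bridge. The aldehyde `FC(F)(F)[CH:2]=[O:8]` has its carbonyl group between C2 and O8, and C2 bears a trifluoromethyl group and a hydrogen. The right side has one molecule, `FC(F)(F)[C@H:2]([CH2:4][CH:7]=[CH2:3])[O:8][B:6]1OCCO1`. In it C4-C2 is the new carbon-carbon bond, and C2 is a stereocentre, drawn with one configuration. O8-C2 drops to a single bond, and O8 links C2 to boron through the new bond B6-O8. B6 has lost its bond to carbon and is bonded to three oxygen atoms. In the allyl group, C4-C7 drops to a single bond and C7-C3 rises to a double bond. The group is bonded to C2 through C4, the carbon that had no bond to boron, and C3 is the terminal methylene carbon of the product.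

A reaction energy here is the product side's energy less the reactant side's, taken between the separate, relaxed molecules of the two sides; in this class two molecules become one; everything here is at B3LYP-D3(BJ)/def2-SVP in the gas phase, the geometries and harmonic frequencies too; 298.15 K, every species an ideal gas at 1 atm. The correction of this step is +18.3 kcal/mol: its reaction energy is -53.6 kcal/mol in electronic energy and -35.3 kcal/mol in free energy. By itself the entropy term is +15.0 kcal/mol: of two molecules' translation and rotation only one molecule's is left in the product; beside the entropy term stands +3.3 kcal/mol of zero-point energy and thermal enthalpy. Over all 22,021 computed steps in which two molecules become one, whatever their class, none larger than 28 non-hydrogen atoms, the corrections centre on a median of +18.1 kcal/mol, with four in five between +16.1 kcal/mol and +19.7 kcal/mol; for a step whose class is not counted, that gives: electronic reaction energy plus 18.1 kcal/mol, margin 2.0 kcal/mol. The margin is too narrow for some kinds of joining, though, whose correction is only about 15 kcal/mol. The 98 steps counted for this class have their median correction at +16.9 kcal/mol, and four in five of the corrections lie between +15.9 kcal/mol and +18.5 kcal/mol; the step told here stands inside that range. The class's rule gives a further step's reaction energy in free energy as its electronic reaction energy plus 16.9 kcal/mol, give or take 1.6 kcal/mol, as far as that range reaches from the median; such a margin covers the correction alone and says nothing of how accurate either reaction energy is. The coarser rule, worked on this step, gives -35.5 kcal/mol where the calculation has -35.3 kcal/mol: 0.2 kcal/mol apart, inside the coarser rule's margin of 2.0 kcal/mol. With the class known, -53.6 kcal/mol plus 16.9 kcal/mol comes to -36.7 kcal/mol, which leaves 1.4 kcal/mol to the computed -35.3 kcal/mol, inside the class's margin of 1.6 kcal/mol; the nearer estimate is the coarser one.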